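`CN(C)C(=O)c1ccc[n:7]c1.N#C[CH2:8][Br:6]`

Start with what hangs on the reacting atoms. One partner is a pyridine ring whose nitrogen, N7, carries nothing beyond its two ring bonds. A dimethylamide group sits on a ring carbon, with one ring carbon between it and N7. The other partner is a small molecule built around a methylene carbon, C8, which carries a cyano group, a bromine, Br6, and its two hydrogens. Drawn out, the reaction is `CN(C)C(=O)c1ccc[n:7]c1.N#C[CH2:8][Br:6]>>CN(C)C(=O)c1ccc[n+:7]([CH2:8]C#N)c1.[Br-:6]`.

As drawn, from left to right, this step is a Menshutkin-type alkylation of an azine at nitrogen by an alkyl halide.

N7-C8 forms and C8-Br6 breaks in the same step. N7 ends with a formal positive charge, and Br6 leaves as bromide with a negative one.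

What could one say from the drawing alone? The forecaster pictured N7 attacking C8 from the back in one concerted move. It reasoned that a polar medium would stabilise a charge-separated transition state. The forecaster thought that the amide would pull on N7 by induction and leave a somewhat weaker nucleophile. That should raise the barrier a little. The cyano group should make C8 a better electrophile, and bromide should be a good leaving group. The forecaster concluded that the barrier would come from these three effects combined. It reasoned that the reaction would release energy because the ions would be well solvated and a strong nitrogen-carbon bond would replace a weaker carbon-bromine bond, and that charge separation would temper the gain.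

How high is the step in the calculation? What follows is electronic energy at ωB97M-V/def2-TZVP on geometries from B3LYP-D3(BJ)/ma-def2-SVP (with p functions on hydrogen) in a conductor-like polarizable continuum model of acetonitrile wherever nothing else is named, with each barrier counted from the separated molecules; the geometries were optimised in that medium too. The calculation arrives at a barrier of 17.8 kcal/mol in electronic energy above the separated molecules at ωB97M-V/def2-TZVP//B3LYP-D3(BJ)/ma-def2-SVP (with p functions on hydrogen) in a conductor-like polarizable continuum model of acetonitrile. The blind forecast of 15.0 kcal/mol for the barrier in electronic energy above the separated molecules at ωB97M-V/def2-TZVP//B3LYP-D3(BJ)/ma-def2-SVP (with p functions on hydrogen) in a conductor-like polarizable continuum model of acetonitrile lies 2.8 kcal/mol under the calculated value.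

The same saddle point also carries a barrier of 21.2 kcal/mol in electronic energy above the complex of the two partners at ωB97M-V/def2-TZVP//B3LYP-D3(BJ)/ma-def2-SVP (with p functions on hydrogen) in a conductor-like polarizable continuum model of acetonitrile. The level used for the geometries can be asked the same question. Counted from the complex of the two partners the barrier in electronic energy at B3LYP-D3(BJ)/ma-def2-SVP (with p functions on hydrogen) in a conductor-like polarizable continuum model of acetonitrile is 4.4 kcal/mol higher than counted from the separated molecules. One caution: in a basis of this size each partner borrows the other's basis functions once the two are close, which lowers the complex and the transition state by a few kcal/mol against the separated molecules (basis-set superposition).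

Now keep the structures and change the method. With the saddle point and the minima on both sides kept as optimised at B3LYP-D3(BJ)/ma-def2-SVP (with p functions on hydrogen), the barrier in electronic energy above the separated molecules in a conductor-like polarizable continuum model of acetonitrile comes to 9.9 kcal/mol at B3LYP-D3(BJ)/ma-def2-SVP (with p functions on hydrogen), 17.7 kcal/mol at M06-2X/def2-TZVP, 18.0 kcal/mol at ωB97X-D/def2-TZVP and 17.8 kcal/mol at ωB97M-V/def2-TZVP.

Last come three media, tried on those same structures. In the first case, going from the gas phase to a conductor-like polarizable continuum model of dichloromethane at B3LYP-D3(BJ)/ma-def2-SVP (with p functions on hydrogen), both on the geometries optimised in a conductor-like polarizable continuum model of acetonitrile, in electronic energy, lowers the barrier, counted from the separated molecules, by 4.9 kcal/mol. In the second case, going from the gas phase to a conductor-like polarizable continuum model of acetonitrile at B3LYP-D3(BJ)/ma-def2-SVP (with p functions on hydrogen), both on the geometries optimised in a conductor-like polarizable continuum model of acetonitrile, in electronic energy, lowers the barrier, counted from the separated molecules, by 5.5 kcal/mol. In the third case, going from the gas phase to a conductor-like polarizable continuum model of water at B3LYP-D3(BJ)/ma-def2-SVP (with p functions on hydrogen), both on the geometries optimised in a conductor-like polarizable continuum model of acetonitrile, in electronic energy, lowers the barrier, counted from the separated molecules, by 5.7 kcal/mol.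

Where does the step lead? The geometries come with a reaction energy in electronic energy between the minima at the two ends of the path at B3LYP-D3(BJ)/ma-def2-SVP (with p functions on hydrogen) in a conductor-like polarizable continuum model of acetonitrile that comes to -18.2 kcal/mol. The path ends with a reaction energy in electronic energy between the minima at the two ends of the path at ωB97M-V/def2-TZVP//B3LYP-D3(BJ)/ma-def2-SVP (with p functions on hydrogen) in a conductor-like polarizable continuum model of acetonitrile that comes to -13.7 kcal/mol. The calculation also reports a reaction energy in electronic energy between the separate, relaxed molecules of the two sides at ωB97M-V/def2-TZVP//B3LYP-D3(BJ)/ma-def2-SVP (with p functions on hydrogen) in a conductor-like polarizable continuum model of acetonitrile that comes to -10.5 kcal/mol. The blind forecast of -12.0 kcal/mol for the reaction energy in electronic energy between the separate, relaxed molecules of the two sides at ωB97M-V/def2-TZVP//B3LYP-D3(BJ)/ma-def2-SVP (with p functions on hydrogen) in a conductor-like polarizable continuum model of acetonitrile lies 1.5 kcal/mol under the calculated value and counts as a hit.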